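`C[C:9](N)([OH:3])[CH:4](C)C`

Look at the ring of four atoms in which the bonds change at the saddle point: C9, O3, H3 and C4, in that order round the ring. These atoms belong to this reaction: `C[C:9](N)([OH:3])[CH:4](C)C>>C[C:9](N)=[O:3].C[CH2:4]C`. In this step, as in every member of its class, a carbon-hydrogen bond forms, a carbon-carbon bond breaks, a hydrogen-oxygen bond breaks and a carbon-oxygen single bond becomes a double bond; the members are steps that start from one molecule, all from two public data sets and recomputed here. The sorting looks at the changing bonds and at which of them share an atom, at nothing beyond in the molecule; the members hold up to 10 non-hydrogen atoms.

What do you have on the left? You have one molecule, built around the saturated carbon C9. Four groups sit on C9: a methyl group, an amino group, the hydroxyl group of O3 and H3, and the branched carbon C4. And what sits on C4? Besides its bond to C9, it bears two methyl groups and one hydrogen of its own. O3 has only two neighbours, C9 and H3.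

Which bonds change? Start at the hydroxyl group: O3-H3 breaks, and C4-H3 forms. Now look at the carbon skeleton: C9-C4 breaks, and that is the one bond joining the two halves of the molecule. C9-O3 rises to a double bond.

What is new on the right? You now have two separate molecules. One is acetamide, `C[C:9](N)=[O:3]`, with a new amide carbonyl at C9. The other is propane, `C[CH2:4]C`, in which C4 bears a second hydrogen, the former H3.

B3LYP-D3(BJ)/def2-SVP for energies, geometries and harmonic frequencies alike, an ideal gas at 298.15 K and 1 atm; in this class one molecule passes through the saddle point, and barriers count from the minimum at the reactant end of the path. To reach a free energy of activation the electronic barrier is corrected for zero-point energy, for thermal enthalpy and, through minus the temperature times its change, for entropy. A correction of -6.0 kcal/mol leads from this step's barrier of 67.1 kcal/mol in electronic energy to 61.1 kcal/mol in free energy. Taken alone the entropy term amounts to -1.1 kcal/mol; with one molecule, translation is kept and rotation nearly so, and what changes is vibration. -5.2 kcal/mol is the median correction over 191 of the class's steps, and -6.4 kcal/mol to -3.9 kcal/mol holds four in five of them; the step told here lies inside that range. To estimate a further step of this class, take 5.2 kcal/mol off its electronic barrier and expect to be within 1.3 kcal/mol, as for at least four in five counted steps. Applied here the rule yields 61.9 kcal/mol, the calculation 61.1 kcal/mol; that leaves 0.8 kcal/mol, which is inside the margin.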